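How does this azide become part of a ring with the alkene, and what does the path look like on the way?

Let us begin at the reactant end, with the reaction as drawn: `CS(=O)(=O)[N:1]=[N+:5]=[N-:4].CCO[CH:9]=[CH2:3]>>CCO[C@@H:9]1[N:4]=[N:5][N:1](S(C)(=O)=O)[CH2:3]1`. The step drawn here, read from left to right, is a 1,3-dipolar cycloaddition of an azide to an alkene.

Read the two molecules slowly, atom by atom. In the azide the chain of three nitrogens runs N1, N5, N4. N1 bears the sulfonyl group, N5 stands in the middle and N4 is the free end. In the alkene, C9 bears the oxygen of the ethoxy group and C3 is the methylene end.

Now compare the two sides of the arrow. Two bonds form, N1-C3 and N4-C9. C3-C9 drops to a single bond, and N1-N5 drops to a single bond. The drawn structure on the right holds a five-membered ring of N1, N5, N4, C9 and C3, with the sulfonyl group on N1 and the ethoxy group on C9. So the two ends of the azide chain, N1 and N4, each find a partner carbon: N1 goes to the methylene end, N4 to the carbon with the oxygen.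

A word on the numbers to come: the setting, unless another is named: electronic energy, B3LYP-D3(BJ)/def2-SVP, the gas phase, with a barrier measured from the complex of the two partners. For the bonds, the charges are IAO charges and the bond orders are of Wiberg's kind, in the IAO basis. As for the shape of the path, the path runs in one stage. Those five atoms, N1, N5, N4, C9 and C3, form a ring at the transition state as well. Keep your eye on N1 and C3 on one side and on N4 and C9 on the other as we follow it.

Where does the transition state lie? The transition state lies at 41% of the stretch of the path in which the bonds change. Look at N1-C3 and N4-C9 there: the point at 41% of the stretch of the path in which the bonds change has an electronic energy at B3LYP-D3(BJ)/def2-SVP in the gas phase of 21.8 kcal/mol above the complex of the two partners, with 2.11 Å for N1-C3 (bond order 0.35), 2.23 Å for N4-C9 (0.32).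

How high is the climb to that point? The calculation finds a barrier of 21.8 kcal/mol above the complex of the two partners, in electronic energy at B3LYP-D3(BJ)/def2-SVP in the gas phase. Beside it stands a barrier of 26.1 kcal/mol above the complex of the two partners, in electronic energy at ωB97M-V/def2-TZVP//B3LYP-D3(BJ)/def2-SVP in the gas phase.

How far have the two forming bonds come by then? The two forming bonds have made 35% of their change in bond order at the transition state, on average: by that measure (under 40% early, over 60% late) it is early; where it lies on the way, in per cent of the stretch, is another measure.

Next, turn once more to N1-C3 and N4-C9: the point at 74% of the stretch of the path in which the bonds change has an electronic energy at B3LYP-D3(BJ)/def2-SVP in the gas phase of 7.4 kcal/mol above the complex of the two partners, with 1.74 Å for N1-C3 (bond order 0.78), 1.90 Å for N4-C9 (0.69). The path goes on beyond the point at 74% of that stretch: the energy there is still 26.5 kcal/mol above the minimum at the product end of the path. The calculation gives a reaction energy that comes to -19.1 kcal/mol between the minima at the two ends of the path, in electronic energy at B3LYP-D3(BJ)/def2-SVP in the gas phase.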